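In `N#C[C:1]1=[C:4](c2ccoc2)[C@@H:5]2O[C@H:6]1[CH:2]=[CH:8]2>>N#C[c:1]1[c:4](-c2ccoc2)[cH:5]o[cH:6]1.[CH:8]#[CH:2]`, a cyano group stands on C1 and a furan ring, attached through a carbon beta to its own oxygen, stands on C4; C1 is bonded to the reacting carbon C6, and C4 to the reacting carbon C5. The step drawn here, read from left to right, is a retro-Diels-Alder loss of an alkyne from a 7-oxanorbornadiene to a furan. The reactant is a bicyclic ether with seven ring atoms: six carbons and one bridging oxygen. The oxygen links C5 and C6, and each of these two carbons carries one hydrogen. C5 and C6 are also joined through C8 and C2, which share a double bond and carry one hydrogen each. Two molecules stand on the product side. One is `N#C[c:1]1[cH:6]o[cH:5][c:4]1-c1ccoc1`, a furan whose five-membered ring consists of the oxygen, C5, C4, C1 and C6, and which bears the cyano group and the second furan ring. The other is `[CH:8]#[CH:2]`, ethyne, made up of C8 and C2. The two bonds that break are C5-C8 and C6-C2. No bond forms between atoms that stand apart in the reactant. The other changes lie in bonds present on both sides: C2-C8 rises to a triple bond, C5-C4 and C1-C6 each rise to a double bond, and C4-C1 drops to a single bond. Energies, geometries and harmonic frequencies alike come from B3LYP-D3(BJ)/def2-SVP, gas phase; for both reaction energies the reactant side's energy is taken off the product side's: a difference between the separate, relaxed molecules of the two sides; throughout this class one molecule becomes two. This step has an electronic reaction energy of 20.0 kcal/mol; with zero-point energy it stands at 15.8 kcal/mol: a correction of -4.2 kcal/mol. The correction is a change in zero-point energy, the energy that every vibration keeps even at absolute zero: where one molecule splits, some of its vibrations turn into translation and rotation of the two parts, which takes from the product side's zero-point energy. Class aside, over 8,144 computed steps in which one molecule becomes two, none larger than 24 non-hydrogen atoms, the median correction is -3.8 kcal/mol, four in five from -5.0 kcal/mol to -2.4 kcal/mol; a step of an unknown class can go by this: take 3.8 kcal/mol off its electronic reaction energy, give or take 1.4 kcal/mol. -3.8 kcal/mol is the median correction of 242 counted steps of this one class; four in five of them lie from -4.4 kcal/mol to -3.0 kcal/mol; the step told here stands inside that range. On a further step of the class the estimate of the reaction energy with zero-point energy is its electronic reaction energy less 3.8 kcal/mol, give or take 0.8 kcal/mol, that range's farthest reach from its median; the two margins come from how far the corrections scatter; the error of the level itself is in neither. For this step the count of molecules alone leads to 16.2 kcal/mol, the calculation to 15.8 kcal/mol: a gap of 0.4 kcal/mol, inside the count's margin of 1.4 kcal/mol. Worked with the class's median, 20.0 kcal/mol less 3.8 kcal/mol comes to 16.2 kcal/mol, 0.4 kcal/mol from the computed 15.8 kcal/mol, inside the class's margin of 0.8 kcal/mol; of the two rules neither lands nearer.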